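The ring of reacting atoms at the saddle point of `CS(=O)(=O)[N:8]=[N+:5]=[N-:9].C[C:4](C)=[CH2:7]>>CS(=O)(=O)[N:8]1[N:5]=[N:9][CH2:7][C:4]1(C)C` has five members: N8, N5, N9, C7 and C4. N8 is the azide nitrogen that carries the methylsulfonyl group, N5 is the central azide nitrogen and N9 is the terminal one. C4 bears two methyl groups, and C7 is a methylene end. Two bonds form, N8-C4 and N9-C7. In the drawn product, C4-C7 drops to a single bond, and N8-N5 drops to a single bond as well. The step drawn here, read from left to right, is a 1,3-dipolar cycloaddition of an azide to an alkene.

The saddle point and the minima on both sides were optimised at B3LYP-D3(BJ)/def2-SVP, and each other level in this discussion is a single point on those geometries. How high is the barrier on these structures, and how far does the number differ from level to level? What reaction energy stands beside each barrier? The discussion concerns this one saddle point and these levels alone.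

Here the level is B3LYP-D3(BJ)/def2-SVP in the gas phase, energies are told in electronic energy and a barrier is measured from the separated molecules, save where something else is named. On the optimised structures, the calculation gives a barrier of 10.2 kcal/mol at B3LYP-D3(BJ)/def2-SVP in the gas phase, in electronic energy, above the separated molecules. For the whole step, the geometry's own level yields a reaction energy of -30.0 kcal/mol at B3LYP-D3(BJ)/def2-SVP in the gas phase, in electronic energy, between the separate, relaxed molecules of the two sides.

What happens when the basis set is kept and the functional is exchanged? That single point returns a barrier of 10.7 kcal/mol at PBE0-D3(BJ)/def2-SVP//B3LYP-D3(BJ)/def2-SVP in the gas phase, in electronic energy, above the separated molecules. Beside it stands a reaction energy of -37.2 kcal/mol at PBE0-D3(BJ)/def2-SVP//B3LYP-D3(BJ)/def2-SVP in the gas phase, in electronic energy, between the separate, relaxed molecules of the two sides. For this saddle point, in electronic energy in the gas phase, the change from B3LYP-D3(BJ)/def2-SVP to PBE0-D3(BJ)/def2-SVP//B3LYP-D3(BJ)/def2-SVP moves the barrier, counted from the separated molecules, by 0.5 kcal/mol: the two values count as about the same.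

The next two levels share a basis set that differs from the geometry's, and each has a functional of its own. The first of the pair assigns the step a barrier of 17.7 kcal/mol at B3LYP/6-31G(d)//B3LYP-D3(BJ)/def2-SVP in the gas phase, in electronic energy, above the separated molecules. Its value for the whole step is a reaction energy of -21.4 kcal/mol at B3LYP/6-31G(d)//B3LYP-D3(BJ)/def2-SVP in the gas phase, in electronic energy, between the separate, relaxed molecules of the two sides. On the same structures, in electronic energy in the gas phase, the change from B3LYP-D3(BJ)/def2-SVP to B3LYP/6-31G(d)//B3LYP-D3(BJ)/def2-SVP raises the barrier, counted from the separated molecules, by 7.5 kcal/mol. The second of the pair assigns the step a barrier of 14.8 kcal/mol at M06-2X/6-31G(d)//B3LYP-D3(BJ)/def2-SVP in the gas phase, in electronic energy, above the separated molecules. The whole step then comes out with a reaction energy of -36.8 kcal/mol at M06-2X/6-31G(d)//B3LYP-D3(BJ)/def2-SVP in the gas phase, in electronic energy, between the separate, relaxed molecules of the two sides. Once again on these geometries, in electronic energy in the gas phase, the change from B3LYP-D3(BJ)/def2-SVP to M06-2X/6-31G(d)//B3LYP-D3(BJ)/def2-SVP raises the barrier, counted from the separated molecules, by 4.6 kcal/mol.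

One level remains: it keeps the functional of the level just named and exchanges the basis set. What does this single point give? The calculation arrives at a barrier of 20.4 kcal/mol at M06-2X/def2-TZVP//B3LYP-D3(BJ)/def2-SVP in the gas phase, in electronic energy, above the separated molecules. For the whole step, the figure is a reaction energy of -28.1 kcal/mol at M06-2X/def2-TZVP//B3LYP-D3(BJ)/def2-SVP in the gas phase, in electronic energy, between the separate, relaxed molecules of the two sides. For this last single point, in electronic energy in the gas phase, the change from B3LYP-D3(BJ)/def2-SVP to M06-2X/def2-TZVP//B3LYP-D3(BJ)/def2-SVP raises the barrier, counted from the separated molecules, by 10.2 kcal/mol.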